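`CC[C@@H:4](Cc1ccccc1)[C:8](=O)[CH:9]=[N+:3]=[N-:5]>>CC[C@@H:4](Cc1ccccc1)[CH:9]=[C:8]=O.[N:3]#[N:5]`

`CC[C@@H:4](CC(C)C)[C:8](=O)[CH:9]=[N+:3]=[N-:5]>>CC[C@@H:4](CC(C)C)[CH:9]=[C:8]=O.[N:3]#[N:5]`

Each of the two reactions drawn here, read from left to right, is a Wolff rearrangement.

Both the benzyl member and the isobutyl member carry the same working end: a diazo ketone. The carbonyl carbon C8 is joined to C9, which holds one hydrogen and the diazo unit of N3 and N5. On the other side of C8 sits C4, a stereocentre that carries one hydrogen and an ethyl group in both molecules.

The bond changes are the same in the two reactions. C9-N3 breaks, and that takes the nitrogen pair off the molecule. C4-C8 breaks and C4-C9 forms, so C4, with everything it carries, ends up on the neighbouring carbon. C8-C9 rises to a double bond, N3-N5 rises to a triple bond, and the oxygen stays on C8.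

One group separates the two starting materials: the remaining substituent on C4. In the benzyl member it is a methylene carrying a phenyl ring. In the isobutyl member it is a methylene carrying a carbon with two methyl groups. Either way, the group sits directly on C4, an atom that gains one bond and loses one in the reaction.

Each reaction gives two products: dinitrogen, formed from N3 and N5, and a ketene. In the ketene, C4 is bonded to C9, C9 is double-bonded to C8, and C8 is double-bonded to the oxygen. The ketene from each member keeps that member's group on C4.

Gaps of 1.0 kcal/mol or less are left uncalled; every barrier below is computed at B3LYP-D3(BJ)/def2-SVP in the gas phase; either member's barrier starts from the reactant at its lowest located minimum; each structure is optimised at B3LYP-D3(BJ)/def2-SVP, and the harmonic frequencies are computed on it at the same level; the zero-point-corrected energy is the electronic energy plus the zero-point energy of the harmonic vibrations.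

In electronic energy, the benzyl member has a barrier of 50.1 kcal/mol and the isobutyl member one of 41.8 kcal/mol; between the two lies a gap of 8.3 kcal/mol, the isobutyl member being the lower.

The benzyl member comes to a barrier of 46.4 kcal/mol in the zero-point-corrected energy, the isobutyl member to one of 38.5 kcal/mol; between the two lies a gap of 7.9 kcal/mol, the isobutyl member being the lower.

Going from electronic energy to the zero-point-corrected energy, the barrier of the benzyl member moves by -3.7 kcal/mol, that of the isobutyl member by -3.3 kcal/mol; the gap, the isobutyl member's barrier less the benzyl member's, goes from -8.3 kcal/mol to -7.9 kcal/mol: a move of 0.4 kcal/mol.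

Taking the counted pairs of the class together, 135 pairs of 108 reactions, the sizes of the moves have these medians: 3.7 kcal/mol for a barrier, 0.2 kcal/mol for a gap; for eight of ten gaps the move is 0.4 kcal/mol or less; the order that is called in electronic energy, in 64 pairs, stands in the zero-point-corrected energy in 54, is turned round in none and is too close to call in 10; this pair is among those counted.

Turning to a further pair of the class, what the gap is in electronic energy serves as the estimate in the zero-point-corrected energy, and 0.4 kcal/mol is what eight of ten keep within; a barrier by itself moves by 3.7 kcal/mol in the median, at least twice as far as a gap (0.2 kcal/mol); these numbers are on the change of the kind of energy alone, not on how true the harmonic treatment is.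

With 0.4 kcal/mol, the move of this pair's gap lies within the 0.4 kcal/mol that eight of ten keep; and the order stands: the lower barrier is the isobutyl member's in electronic energy and in the zero-point-corrected energy.

How often such an estimate holds was counted on some computed cases of the class; for further cases it may hold less often.

Outside that comparison, on the same geometries, the more reliable ωB97M-V/def2-TZVP gives electronic barriers of 41.7 kcal/mol for the benzyl member and 33.7 kcal/mol for the isobutyl member.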